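Frontier orbitals open these notes, and they need names for the two molecules: partner A is `CN(C)C(=O)[C:10]1=[CH:11][CH:9]=[CH:8][CH2:3][CH2:4]1`, which bears H4, C3, C4, H3, C8, C9, C10 and C11, and partner B is `[CH:12]#[CH:13]`, which bears C12 and C13. Partner A has the HOMO of partner A at -6.0 eV at B3LYP-D3(BJ)/def2-SVP and the LUMO of partner A at -1.3 eV at B3LYP-D3(BJ)/def2-SVP. Partner B has the HOMO of partner B at -8.0 eV at B3LYP-D3(BJ)/def2-SVP and the LUMO of partner B at 1.0 eV at B3LYP-D3(BJ)/def2-SVP. Which pairing of filled and empty orbital has the narrower gap? The gap from the HOMO of partner B to the LUMO of partner A at B3LYP-D3(BJ)/def2-SVP, 6.6 eV, is smaller than the gap from the HOMO of partner A to the LUMO of partner B at B3LYP-D3(BJ)/def2-SVP, 7.0 eV.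

Now the step as drawn: `CN(C)C(=O)[C:10]1=[CH:11][CH:9]=[CH:8][CH2:3][CH2:4]1.[CH:12]#[CH:13]>>CN(C)C(=O)[c:10]1[cH:11][cH:9][cH:8][cH:3][cH:4]1.[CH2:12]=[CH2:13]`. As drawn, from left to right, this step is a transfer of two hydrogens from a cyclohexadiene to an alkyne, drawn as one step.

Reading the structures: two bonds break, H3-C3 and C4-H4, and two bonds form, H3-C12 and H4-C13. H3 travels from C3 to C12, and H4 travels from C4 to C13. C3 and C4 are neighbouring ring methylene carbons, so both hydrogens leave from adjacent atoms and arrive on adjacent atoms. In the ring of partner A, C10-C11 and C9-C8 are drawn double, with C11-C9 single between them. The dimethylamide group stands on C10, and C10 is bonded to C4. On the right the ring is a benzene ring carrying that group, and C12-C13 is drawn double instead of triple.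

Open questions for the saddle point. Do the two hydrogens move as one event? Is the C4 side, next to the substituted carbon, any different from the C3 side? How far has each bond come?

The breaking bonds begin at an H3-C3 distance of 1.11 Å at the reactant end of the path and a C4-H4 distance of 1.10 Å. The saddle point shows lengths of 1.51 Å for H3-C12 and 1.48 Å for H4-C13 and 1.27 Å for H3-C3 and 1.25 Å for C4-H4 at the transition state. On the two ring sides, H3-C3 at the transition state, 1.27 Å, and C4-H4, 1.25 Å, are about the same.

For progress I need the bond orders: charges are IAO charges and bond orders are Wiberg bond orders in the IAO basis, at B3LYP-D3(BJ)/def2-SVP. On the partner B side, the bond order of H3-C12 at the transition state, 0.32, and that of H4-C13, 0.32, are about the same. On the ring side, the bond order of H3-C3 at the transition state, 0.60, and that of C4-H4, 0.60, are about the same. In terms of change, H3-C12 has made 34% of its change in bond order at the transition state, and H4-C13 has made 34% of its change in bond order. For the ring, H3-C3 has made 35% of its change in bond order, and C4-H4 has made 37% of its change in bond order. Across all of them, the four forming and breaking bonds have made 35% of their change in bond order on average. The calculation assigns a synchronicity of 0.98 at the transition state. Between the two ring carbons sits a C3-C4 bond order of 1.11 at the transition state, and in partner B there is a C12-C13 bond order of 2.48.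

What does the whole path look like? Along the path the bonds change in one stage, and along the path H3-C12 and H4-C13 change together. Where does the saddle point lie between the two ends? The transition state is early.

How high is the climb? Energies are given in electronic energy at B3LYP-D3(BJ)/def2-TZVP//B3LYP-D3(BJ)/def2-SVP in the gas phase and a barrier is counted from the separated molecules, unless something else is named. The step costs a 25.1 kcal/mol barrier above the separated molecules, in electronic energy at B3LYP-D3(BJ)/def2-TZVP//B3LYP-D3(BJ)/def2-SVP in the gas phase. And where does the step end? It closes with a reaction energy that comes to -53.2 kcal/mol between the separate, relaxed molecules of the two sides, in electronic energy at B3LYP-D3(BJ)/def2-TZVP//B3LYP-D3(BJ)/def2-SVP in the gas phase.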